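The azide `N#CC[N:8]=[N+:1]=[N-:9]` has a cyanomethyl group on N8: a methylene carbon stands between N8 and the cyano group. N1, the central atom of the azide chain, bears the formal positive charge, and N9, at the open end of the chain, bears the formal negative charge and no substituent. The alkene `COC[C:7](C)=[CH2:4]` is drawn with a double bond between C7 and C4. C7 carries two groups, a methyl group and a methoxymethyl group, whose ether oxygen is separated from C7 by one methylene carbon. C4 is a methylene end with two hydrogens and no other substituent. The product is drawn as `COC[C@:7]1(C)[N:8](CC#N)[N:1]=[N:9][CH2:4]1`. The step drawn here, read from left to right, is a 1,3-dipolar cycloaddition of an azide to an alkene. Two bonds form between the molecules. N8-C7 forms, joining the substituted nitrogen of the azide to the disubstituted carbon of the alkene, and N9-C4 forms, joining the open end of the azide chain to the methylene end. N8-N1 drops to a single bond, and C7-C4 drops to a single bond. N1-N9 is drawn as a double bond on both sides of the arrow. At the saddle point the reacting atoms N8, N1, N9, C4 and C7 form a ring of five atoms. The cyano group and the ether oxygen stand outside the bonds that change. The product holds a new five-membered ring of three nitrogen and two carbon atoms and no formal charges, with the cyanomethyl group on N8 and the methyl and methoxymethyl groups on C7, which is drawn with a defined configuration. Counted from the separated molecules; in this class two molecules meet at the saddle point; all at B3LYP-D3(BJ)/def2-SVP in the gas phase, the geometries and harmonic frequencies too. The energy that vibrations keep at absolute zero, the zero-point energy, differs between starting point and saddle point: that difference is added. 6.5 kcal/mol in electronic energy, 7.9 kcal/mol with zero-point energy: a correction of +1.4 kcal/mol. 470 reactions counted for the class: a median correction of +1.1 kcal/mol, four in five between +0.9 kcal/mol and +1.4 kcal/mol. Among these reactions a correction of +1.1 kcal/mol brought the electronic barrier to the one with zero-point energy, within a margin of 0.3 kcal/mol, in at least four cases in five. Here: 7.6 kcal/mol by the sum, 7.9 kcal/mol by the calculation: 0.3 kcal/mol apart, inside the margin. This step's electronic barrier is better taken from ωB97M-V/def2-TZVP, which on the same geometries gives 14.0 kcal/mol.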